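What is the barrier of the step `FC(F)(F)[C:4]([CH:5]=[CH2:9])=[CH2:7].Fc1ccc(C[CH:3]=[O:2])cc1>>Fc1ccc(C[C@H:3]2[CH2:7][C:4](C(F)(F)F)=[CH:5][CH2:9][O:2]2)cc1`, and how far does its number differ from level to level?

At the saddle point the reacting atoms form a ring of six atoms, C3, O2, C9, C5, C4 and C7, and the transition state is endo. C7 and C9 are the methylene ends of the diene, and C3 and O2 are the two atoms of the carbonyl group. The trifluoromethyl group stands on C4. C3 is the aldehyde carbon, bonded to the methylene that carries the fluorophenyl ring. C7-C3 is a new bond. C9-O2 is a new bond. C4-C5 rises to a double bond. C7-C4 drops to a single bond, C5-C9 drops to a single bond and C3-O2 drops to a single bond. As drawn, from left to right, this step is a hetero-Diels-Alder reaction of a diene with a heterodienophile.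

The saddle point and the minima on both sides were optimised at B3LYP-D3(BJ)/def2-SVP in gas phase. B3LYP-D3(BJ)/def2-TZVP and M06-2X/6-31G(d) are single points on those geometries. Three questions stand open. How high is the barrier where the geometry was found? What does each single point give for the same structures? How far does each of those numbers lie from the first?

Unless the sentence names something else, read every energy as electronic energy at B3LYP-D3(BJ)/def2-SVP in the gas phase and every barrier as measured from the separated molecules. On the optimised structures the step has a 16.7 kcal/mol barrier in electronic energy above the separated molecules at B3LYP-D3(BJ)/def2-SVP in the gas phase. A single point with the same functional in another basis set gives a 22.0 kcal/mol barrier in electronic energy above the separated molecules at B3LYP-D3(BJ)/def2-TZVP//B3LYP-D3(BJ)/def2-SVP in the gas phase. A further single point, with another functional and another basis set, gives a 19.2 kcal/mol barrier in electronic energy above the separated molecules at M06-2X/6-31G(d)//B3LYP-D3(BJ)/def2-SVP in the gas phase.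

The two ends of the step can be taken through the same three levels. For the optimised minima the calculation finds a -32.0 kcal/mol reaction energy in electronic energy between the separate, relaxed molecules of the two sides at B3LYP-D3(BJ)/def2-SVP in the gas phase. The first single point brings a -24.7 kcal/mol reaction energy in electronic energy between the separate, relaxed molecules of the two sides at B3LYP-D3(BJ)/def2-TZVP//B3LYP-D3(BJ)/def2-SVP in the gas phase. The second brings a -37.3 kcal/mol reaction energy in electronic energy between the separate, relaxed molecules of the two sides at M06-2X/6-31G(d)//B3LYP-D3(BJ)/def2-SVP in the gas phase.

That leaves the third question, taken in the same order of levels. From B3LYP-D3(BJ)/def2-SVP to B3LYP-D3(BJ)/def2-TZVP//B3LYP-D3(BJ)/def2-SVP the barrier, counted from the separated molecules, rises by 5.3 kcal/mol; both barriers are in electronic energy in the gas phase. For the remaining single point, from B3LYP-D3(BJ)/def2-SVP to M06-2X/6-31G(d)//B3LYP-D3(BJ)/def2-SVP the barrier, counted from the separated molecules, rises by 2.5 kcal/mol; both barriers are in electronic energy in the gas phase. Outside that comparison, ωB97M-V/def2-TZVP, which benchmarks usually find more accurate, gives this step a barrier of 23.8 kcal/mol and a reaction energy of -32.0 kcal/mol on the same geometries.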